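How close did a forecast made from the structures alone come to the calculation for this step?

Let us go through it patiently, in the order a reader of the structures would. The forecaster could see the structures and the bonds that change, and it could see no number of the calculation. Begin where it began, with the reaction as drawn: `c1coc(-[c:9]2[c:2]([O:1][CH2:6][CH:7]=[CH2:3])cc[cH:10][cH:8]2)n1>>C1=C[CH:10]=[CH:8][C@@:9](c2ncco2)([CH2:3][CH:7]=[CH2:6])[C:2]1=[O:1]`. The step drawn here, read from left to right, is a Claisen-type [3,3]-sigmatropic rearrangement of an allyl vinyl or allyl aryl ether, sulfide or amine.

Read the left side slowly. A benzene ring carries two neighbouring substituents. At C2 sits O1, and O1 holds the allyl chain, which runs from C6 through C7 to the terminal carbon C3, with the double bond between C7 and C3. At C9, next to C2, sits an oxazole ring, joined through its carbon between nitrogen and oxygen. C8 and C10 continue around the benzene ring from C9.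

Now the right side. C9-C3 forms and O1-C6 breaks. C2-O1 rises to a double bond, so C2 becomes a ketone carbon. C6-C7 rises to a double bond and C7-C3 drops to a single bond, so the alkene now stands at the other end of the chain. In the ring, C9-C2 and C8-C9 drop to single bonds, and C10-C8 rises to a double bond. C9 ends up with four carbon neighbours: C2, C8, C3 and the oxazole carbon. The six atoms O1, C2, C9, C3, C7 and C6 form the ring in which C9-C3 forms and O1-C6 breaks.

From these structures the forecaster reasoned that the benzene ring would be given up for a ring ketone. The forecaster argued that the new carbonyl at C2 would repay that loss only in part, so the transition state should sit near the middle of the path. It reasoned that the breaking carbon-oxygen bond would be stretched well beyond its normal length, while the forming carbon-carbon bond should still be long. It judged that the oxazole group and the quaternary carbon at C9 would raise the barrier.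

Now to the calculation, and to the geometry before anything else. The saddle point has a single imaginary frequency of 294i cm-1, and the path runs in one stage. The ring of six atoms there is a chair, lying roughly as in the chair form of cyclohexane, not as in its boat form.

Take the forming bond. The path finishes with C9-C3 at 1.59 Å at the product end of the path, and the saddle point has C9-C3 at 2.25 Å at the transition state. The forecast of 2.20 Å for C9-C3 is 0.05 Å shorter than the calculated value and counts as a hit.

Take the breaking bond next. The path opens with O1-C6 at 1.43 Å at the reactant end of the path, and the saddle point has O1-C6 at 2.27 Å at the transition state. The forecast of 1.98 Å for O1-C6 is 0.29 Å shorter than the calculated value.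

Lengths are one measure and bond orders another: by bond order is meant the Wiberg bond order in the IAO basis, by charge the IAO charge, at B3LYP-D3(BJ)/def2-SVP. The calculation finds a C9-C3 bond order of 0.34 at the transition state and an O1-C6 bond order of 0.22. C9-C3 stands at 37% of its change in bond order, and O1-C6 stands at 77% of its change in bond order. On average the two forming and breaking bonds stand at 57% of their change in bond order. The blind forecast that the transition state would be central holds: the saddle point is central.

Within that picture, at the transition state, C9-C3 is less advanced than O1-C6, and along the path O1-C6 changes before C9-C3. The two bonds come with a synchronicity of 0.65 at the transition state. Around the benzene ring the saddle point has a C2-O1 bond order of 1.52 at the transition state and a C9-C2 bond order of 1.11. Along the allyl chain stand a C6-C7 bond order of 1.57 and a C7-C3 bond order of 1.39.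

Charges are worth a look on the oxygen. The path opens with O1 with a charge of -0.35 e at the reactant end of the path, and the saddle point has O1 with a charge of -0.44 e at the transition state.

That leaves the energy. Unless something else is named, an energy here is an electronic energy at ωB97M-V/def2-TZVP on geometries from B3LYP-D3(BJ)/def2-SVP in the gas phase and a barrier is counted from the reactant at its lowest located minimum. For the step as a whole the calculation has a reaction energy that comes to 11.6 kcal/mol in electronic energy between the reactant and the product, each at its lowest located minimum at ωB97M-V/def2-TZVP//B3LYP-D3(BJ)/def2-SVP in the gas phase. The climb to the saddle point comes out as a barrier of 40.1 kcal/mol in electronic energy above the reactant at its lowest located minimum at ωB97M-V/def2-TZVP//B3LYP-D3(BJ)/def2-SVP in the gas phase. The blind forecast of 32.0 kcal/mol for the barrier in electronic energy above the reactant at its lowest located minimum at ωB97M-V/def2-TZVP//B3LYP-D3(BJ)/def2-SVP in the gas phase lies 8.1 kcal/mol under the calculated value.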